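`COc1cccc(/[CH:7]=[S+:6]/[O-:8])c1.FC(F)(F)[C:2]#[CH:1]`

I start with what is drawn. C7 carries one hydrogen and a meta-methoxyphenyl ring. C7 is double-bonded to S6, which bears a formal positive charge. S6 is joined to O8, which bears a formal negative charge. On the other molecule, C2 carries the trifluoromethyl group, and C1 is the terminal carbon with its hydrogen. I write the step down: `COc1cccc(/[CH:7]=[S+:6]/[O-:8])c1.FC(F)(F)[C:2]#[CH:1]>>COc1cccc([C@H:7]2[S:6][O:8][CH:1]=[C:2]2C(F)(F)F)c1`. As drawn, from left to right, this step is a 1,3-dipolar cycloaddition of a sulfine (a thiocarbonyl oxide) to an alkyne. Two bonds form: C7-C2 and O8-C1. C7-S6 drops to a single bond. In the product, C7, S6, O8, C1 and C2 make a ring of five atoms.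

How high should the barrier be? The forecaster reasoned that the trifluoromethyl group would lower the empty orbital of the alkyne. The forecaster expected a nucleophilic sulfine oxygen to welcome that. The sulfine was thought to be a reactive dipole with a small orbital gap. The forecaster expected only mild conjugation from the aryl ring. The linear alkyne should reach the saddle point with slight distortion. The forecaster concluded that the barrier should be that of an activated dipole.

And the reaction energy? The forecaster reasoned that two new sigma bonds would replace the alkyne pi bond and the weak carbon-sulfur pi bond. The formal charges should be quenched. The weak sulfur-oxygen single bond in the ring should limit the gain. The forecaster concluded that the step should still run clearly downhill.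

Now I fix my terms: energies are given in electronic energy at ωB97M-V/def2-TZVP//B3LYP-D3(BJ)/def2-SVP in the gas phase, unless something else is named, and a barrier is counted from the separated molecules. For the saddle point I get a barrier in electronic energy above the separated molecules at ωB97M-V/def2-TZVP//B3LYP-D3(BJ)/def2-SVP in the gas phase that comes to 14.8 kcal/mol. The blind forecast of 16.0 kcal/mol for the barrier in electronic energy above the separated molecules at ωB97M-V/def2-TZVP//B3LYP-D3(BJ)/def2-SVP in the gas phase lies 1.2 kcal/mol over the calculated value and counts as a hit.

I add the vibrations next. The zero-point term brings a barrier in electronic energy with zero-point energy above the separated molecules at ωB97M-V/def2-TZVP//B3LYP-D3(BJ)/def2-SVP in the gas phase that comes to 15.8 kcal/mol. Enthalpy is my next stop, with a barrier in enthalpy above the separated molecules at ωB97M-V/def2-TZVP//B3LYP-D3(BJ)/def2-SVP in the gas phase that comes to 15.4 kcal/mol. Going from electronic energy to enthalpy at B3LYP-D3(BJ)/def2-SVP in the gas phase moves the barrier, counted from the separated molecules, by 0.6 kcal/mol, which counts as about the same.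

The free energy of activation is the free energy of the saddle point minus that of the separated molecules, the quantity that sets the rate constant. The harmonic treatment gives a barrier in free energy (harmonic, 1 atm) above the separated molecules at ωB97M-V/def2-TZVP//B3LYP-D3(BJ)/def2-SVP in the gas phase that comes to 28.7 kcal/mol. Going from electronic energy to free energy (harmonic, 1 atm) at B3LYP-D3(BJ)/def2-SVP in the gas phase raises the barrier, counted from the separated molecules, by 13.9 kcal/mol. I turn to the low modes and find a barrier in free energy (low modes after Grimme, 1 atm) above the separated molecules at ωB97M-V/def2-TZVP//B3LYP-D3(BJ)/def2-SVP in the gas phase that comes to 29.6 kcal/mol. The standard state is my last switch. The harmonic figure becomes a barrier in free energy (harmonic, 1 M) above the separated molecules at ωB97M-V/def2-TZVP//B3LYP-D3(BJ)/def2-SVP in the gas phase that comes to 26.8 kcal/mol. With the Grimme treatment I settle on a barrier in free energy (low modes after Grimme, 1 M) above the separated molecules at ωB97M-V/def2-TZVP//B3LYP-D3(BJ)/def2-SVP in the gas phase that comes to 27.7 kcal/mol.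

Where does the step lead? The path ends with a -52.4 kcal/mol reaction energy in electronic energy between the minima at the two ends of the path at ωB97M-V/def2-TZVP//B3LYP-D3(BJ)/def2-SVP in the gas phase. A second figure is a -58.7 kcal/mol reaction energy in electronic energy between the minima at the two ends of the path at B3LYP-D3(BJ)/def2-SVP in the gas phase. The third is a -58.9 kcal/mol reaction energy in electronic energy between the separate, relaxed molecules of the two sides at ωB97M-V/def2-TZVP//B3LYP-D3(BJ)/def2-SVP in the gas phase. The blind forecast of -38.0 kcal/mol for the reaction energy in electronic energy between the separate, relaxed molecules of the two sides at ωB97M-V/def2-TZVP//B3LYP-D3(BJ)/def2-SVP in the gas phase lies 20.9 kcal/mol over the calculated value.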